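The reaction `COc1ccc([N:4]=[N+:8]=[N-:7])cc1.C/[CH:9]=[CH:3]\[N+](=O)[O-]>>COc1ccc([N:4]2[N:8]=[N:7][C@@H:9](C)[C@H:3]2[N+](=O)[O-])cc1` has to make two new bonds, N4-C3 and N7-C9. In the same step, N4-N8 drops to a single bond and C3-C9 drops to a single bond. The step drawn here, read from left to right, is a 1,3-dipolar cycloaddition of an azide to an alkene. On the left stands the azide `COc1ccc([N:4]=[N+:8]=[N-:7])cc1`, a chain of three nitrogens: N4 carries the aromatic ring with its para methoxy group, N8 in the middle bears the formal positive charge, and N7 at the end bears the formal negative charge. Its partner `C/[CH:9]=[CH:3]\[N+](=O)[O-]` is an alkene with a nitro group on C3 and a methyl group on C9, and each alkene carbon keeps one hydrogen. The labels pair the ends of the two molecules: N4 must meet C3, the carbon with the nitro group, and N7 must meet C9, the carbon with the methyl group. In the product `COc1ccc([N:4]2[N:8]=[N:7][C@@H:9](C)[C@H:3]2[N+](=O)[O-])cc1`, N8 stands between N4 and N7, and N8-N7 is drawn as a double bond. That product carries a five-membered ring. Three of its members are nitrogens and two are carbons. N4 keeps the aromatic ring, C3 the nitro group and C9 the methyl group. The methoxy group, the nitro group and the methyl group take part in none of the drawn bond changes.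

The drawing leaves the course of the path open. Energies are given in electronic energy at B3LYP-D3(BJ)/def2-SVP in the gas phase and a barrier is counted from the complex of the two partners, unless something else is named. By bond order is meant the Wiberg bond order in the IAO basis. The atoms to watch are N4 with C3 and N7 with C9. 4% into the stretch of the path in which the bonds change, the electronic energy at B3LYP-D3(BJ)/def2-SVP in the gas phase stands at 8.3 kcal/mol above the complex of the two partners; N4-C3 is 2.55 Å long (bond order 0.05), N7-C9 is 2.48 Å long (0.08).

Where does the transition state lie? The transition state is reached at 42% of the stretch of the path in which the bonds change. The climb to that point comes out as an 18.6 kcal/mol barrier in electronic energy above the complex of the two partners at B3LYP-D3(BJ)/def2-SVP in the gas phase. Beside it stands a 22.7 kcal/mol barrier in electronic energy above the complex of the two partners at ωB97M-V/def2-TZVP//B3LYP-D3(BJ)/def2-SVP in the gas phase. Which of the two new bonds has come further at the transition state? N7-C9 is further along than N4-C3 at the transition state. Is the transition state early or late? Early or late is judged here by the bond orders: on average the two forming bonds have come 37% of their way at the transition state (early under 40%, late over 60%), which makes it early; the place on the way, in per cent of the stretch, is a second measure.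

Do N7-C9 and N4-C3 change together or one after the other? Along the path N7-C9 changes before N4-C3. Along the path the bonds change in one stage. In per cent of the stretch, N7-C9 has made half of its change by 45% of the stretch of the path in which the bonds change, and N4-C3 has made half of its change by 63% of that stretch.

The pairs N4 with C3 and N7 with C9 are the ones to read again. 77% into the stretch of the path in which the bonds change, the electronic energy at B3LYP-D3(BJ)/def2-SVP in the gas phase stands at 4.3 kcal/mol above the complex of the two partners; N4-C3 is 1.82 Å long (bond order 0.70), N7-C9 is 1.56 Å long (0.89). The point at 77% of that stretch is not the path's end: its energy stands 26.1 kcal/mol above the minimum at the product end of the path. The step as a whole has a -21.8 kcal/mol reaction energy in electronic energy between the minima at the two ends of the path at B3LYP-D3(BJ)/def2-SVP in the gas phase.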